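Start with what hangs on the atoms that react, and keep the drawn reaction in front of you: `Clc1ccc([C:9]#[N+:6][S-:3])cc1.COC(=O)[CH:1]=[CH2:8]>>COC(=O)[C@H:1]1[C:9](c2ccc(Cl)cc2)=[N:6][S:3][CH2:8]1`. The step drawn here, read from left to right, is a 1,3-dipolar cycloaddition of a nitrile sulfide to an alkene.

Take the left-hand molecule. What does C9 carry? A phenyl ring, with chlorine para to the point where that ring joins C9. C9 is joined by a triple bond to N6, and N6 by a single bond to S3. The formal charges are drawn as plus on N6 and minus on S3. Neither of those two atoms carries any further group.

What about the alkene? Its double bond runs between C1 and C8. C1 bears one hydrogen and the methyl ester group, attached through the ester's carbonyl carbon. C8 is the methylene end, with two hydrogens and nothing else. Now you have the whole substitution pattern of the four atoms that gain a new bond: C9 has the aryl group, C1 has the ester group, and S3 and C8 have no group other than the hydrogens on C8.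

Which bonds form? Two of them: C9-C1 forms, and S3-C8 forms. You can read the orientation straight from the labels: the carbon with the aryl group meets the carbon with the ester group, and sulfur meets the methylene end. Does any bond break? None does. Two bonds change as drawn: C9-N6 drops to a double bond, and C1-C8 drops to a single bond.

What does the product look like? It has a ring of five atoms and is drawn with no formal charges. Go round it: C1, C9, N6, S3, C8, and back to C1. The aryl group stays on C9, which now has its double bond to N6. The ester group stays on C1, which keeps its hydrogen and is a stereocentre in the product as drawn. S3 stands between N6 and C8, and C8 is now a ring methylene. The chlorine and the ester group are drawn unchanged on both sides of the arrow.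

At B3LYP-D3(BJ)/def2-SVP in the gas phase: electronic energies, counted from the complex of the two partners; a bond's progress is the share made of its change in Wiberg bond order between the path's two ends. 9.8 kcal/mol up to the saddle point, -32.9 kcal/mol from end to end of the path. The saddle point has C9-C1 at 2.32 Å (bond order 0.25) and S3-C8 at 2.52 Å (bond order 0.36). 31%: so far, on the mean, the two forming bonds have come at the saddle point; over 410 steps of the class, computed alike, the median is 27%, and the middle eight tenths run from 22% to 32%: this step lies at the upper edge of that span, within a point of its end. Up to a reaction energy of -33.6 kcal/mol, their median, these steps make up the more downhill half, with saddle points at a median of 26%; the other half at 29%: in this class the bonds have come less far at the saddle points of the more downhill steps; this step is of the less downhill half. Three classes, computed alike and ordered by their median reaction energies, each with that median and, behind it, the median of how far the bonds have come at its saddle points: this step's own class, 410 steps: -33.6 kcal/mol, 27%; 94 steps of the kind a six-electron ring closure of a dienylketene to a cyclohexa-2,4-dienone: -28.2 kcal/mol, 28%; 143 steps of the kind a [2+2] cycloreversion of a beta-lactone to a ketene and a carbonyl compound: +25.4 kcal/mol, 62%. A next step of this step's class has 5 points to allow for around the class's median: eight of ten or more of its steps keep within that; less far the more downhill that next step is. For steps of this kind the more reliable ωB97M-V/def2-TZVP puts the reaction energy about 10 kcal/mol lower than B3LYP-D3(BJ)/def2-SVP does, which would make it about -43 kcal/mol for this step. At ωB97M-V/def2-TZVP the median reaction energy for this step's class would be about -44 kcal/mol in place of -33.6 kcal/mol.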